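A vinyl carbon hopping from oxygen to nitrogen: the forecaster thought of a one-three shift the moment it saw the two structures. I write them down before I go on. The reactant is `C=[CH:2][O:7]/[C:3](C)=[N:4]\O`. The product is `C=[CH:2][N:4](O)[C:3](C)=[O:7]`.

I read the bonds off the drawings. In the reactant C2 is bonded to O7, and O7 is bonded to C3. C3 carries a methyl group and a double bond to N4. N4 carries a hydroxyl group. In the product C2 is bonded to N4. C2-O7 breaks. N4-C2 forms. N4-C3 drops to a single bond. C3-O7 rises to a double bond. The reacting atoms are C2, O7, C3 and N4. That makes a ring of four atoms at the saddle point. I commit to that picture.

Now the forecaster's reasoning on the height. The forecaster reasoned that a four-membered cyclic arrangement would give poor orbital overlap, so the barrier should be costly next to sigmatropic shifts through wider rings. It thought that the hydroxyl group would make the nitrogen a reasonable acceptor for the incoming carbon. It reasoned that the methyl group would steady positive character growing on the central carbon. The forecaster argued that the pi system of the vinyl group could reach both termini, which should cheapen the shift against a saturated migrating carbon. With these helps weighed in, the forecaster guessed a barrier in the range that it thought usual for turning an imidate into an amide.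

Next the forecaster's reasoning on the look of the saddle point. The forecaster judged that the product would be more stable than the reactant, so the step should release energy. It pictured a tight, symmetric-looking four-centre arrangement all the same. The forecaster concluded that the transition state should be central, with both changing bonds partial and neither dominant. It expected the breaking bond to be stretched and the forming bond to be still long, a little longer than the breaking one.

Now what the calculation gives. Geometry comes before energy. The saddle point shows C2-O7 at 1.81 Å and N4-C2 at 1.88 Å at the transition state. I want bond orders next, and I fix their meaning: the bond orders are of Wiberg's kind, in the IAO basis and the charges are IAO charges, at B3LYP-D3(BJ)/def2-SVP on the data set's geometries. For the two bonds to C2 the calculation gives a bond order of 0.50 for C2-O7 at the transition state and a bond order of 0.49 for N4-C2. On the share of each: C2-O7 has made 51% of its change in bond order, and N4-C2 has made 45% of its change in bond order. As one figure for both: on average the two forming and breaking bonds stand at 48% of their change in bond order. The two bonds at C3 come next, and the calculation gives a bond order of 1.50 for N4-C3 and a bond order of 1.32 for C3-O7. Charges complete the picture of the ring, with a charge of 0.08 e on C2, a charge of -0.12 e on N4 and a charge of -0.40 e on O7.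

Now I need energies. The convention stands in front: unless something else is named, an energy here is an electronic energy at B3LYP-D3/TZVP in the gas phase, and a barrier is counted from the reactant as the data set optimised it on its own. Bond orders and charges are ours, at B3LYP-D3(BJ)/def2-SVP on the geometries of the RGD1 data set; the energies are that set's own, at B3LYP-D3/TZVP; the set assigned the saddle point to this reaction with a trained classifier, and it reports no path followed from it at a DFT level. The data set lists this step in the opposite direction: the side told here as the reactant is the one that it lists as the product, and the barrier told here is counted from the data set's own energies of the saddle point and of that side.

How high is the climb? The calculation gives a barrier of 47.7 kcal/mol in electronic energy at B3LYP-D3/TZVP in the gas phase (above the reactant as the data set optimised it on its own). What separates the two sides? The calculation gives a reaction energy of -16.6 kcal/mol in electronic energy at B3LYP-D3/TZVP in the gas phase (between the molecules of the two sides, each as the data set optimised it on its own). And the way back? The calculation gives a reverse barrier in electronic energy at B3LYP-D3/TZVP in the gas phase (above the product as the data set optimised it on its own) that comes to 64.3 kcal/mol.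

I go through the items one by one. On the barrier: the blind forecast of 42.0 kcal/mol for the barrier in electronic energy at B3LYP-D3/TZVP in the gas phase (above the reactant as the data set optimised it on its own) came out 5.7 kcal/mol too low. On the breaking bond: the blind forecast of 1.90 Å for C2-O7 at the transition state came out 0.09 Å too long, which counts as a hit. On the forming bond: the forecast of 2.00 Å for N4-C2 came out 0.12 Å too long, which counts as a hit. On the look of the saddle point: the blind forecast that the transition state would be central holds: this is a central transition state.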